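The bonds that have to be broken and made carry the atom labels of the reaction as drawn, `C[c:5]1[n:3][n:6](-c2ccncc2)[c:1](=O)[o:2]1>>C[C:5]#[N+:3][N-:6]c1ccncc1.O=[C:1]=[O:2]`. The step drawn here, read from left to right, is a loss of carbon dioxide from a 1,3,4-oxadiazol-2(3H)-one to a nitrile imine.

The reactant holds a five-membered ring of C5, N3, N6, C1 and O2. C5 carries a methyl group and is joined within the ring to N3 and O2. N3 stands between C5 and N6 and bears no substituent. N6 carries a pyridine ring, attached through the carbon para to the pyridine nitrogen, and is also joined to C1. C1 is a carbonyl carbon: it bears an exocyclic oxygen by a double bond, and its single bond to O2 closes the ring.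

Two ring bonds break, C5-O2 and N6-C1. These two cuts divide the ring into two fragments: C1 and O2 with the exocyclic oxygen, and C5, N3 and N6 with their substituents. No bond forms between atoms that were unbonded in the reactant, and no bond of the methyl group or the pyridine ring is among those that change. The other two changes lie in bonds already present. C1-O2 rises to a double bond, which gives carbon dioxide, with C1 doubly bonded to O2 and to the exocyclic oxygen. C5-N3, a double bond in the ring as drawn, is a triple bond in the open-chain product. There N3 bears a formal positive charge, and N6, now bonded to N3 and the pyridine ring alone, bears a formal negative charge.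

Barriers from the reactant at its lowest located minimum, in electronic energy, in the gas phase, on geometries optimised at B3LYP-D3(BJ)/def2-SVP. The barrier of this step: 58.4 kcal/mol at M06-2X/def2-TZVP; 58.9 kcal/mol at ωB97M-V/def2-TZVP; the move, +0.5 kcal/mol. The class's own record, 54 steps computed alike: a median move of +0.7 kcal/mol, eight of ten from +0.5 kcal/mol to +1.4 kcal/mol: this step lies at the lower edge of that span. Add the class's median to a barrier at M06-2X/def2-TZVP: in eight of ten or more of these steps the sum lay within 0.7 kcal/mol of the barrier at ωB97M-V/def2-TZVP; on a next step of the class allow for as much. For this step too the sum came within the allowance: 59.1 kcal/mol, 0.2 kcal/mol from its barrier at ωB97M-V/def2-TZVP; with nothing added the two barriers lie 0.5 kcal/mol apart; this step is itself among the 54 steps counted.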